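`[F:4][C:8][F:6].COc1ccccc1C(C)(C)[C:5]#[CH:9]>>COc1ccccc1C(C)(C)[C:5]1=[CH:9][C@:8]1([F:4])[F:6]`

`[F:4][C:8][F:6].CC(C)(c1cccc(Cl)c1)[C:5]#[CH:9]>>CC(C)(c1cccc(Cl)c1)[C:5]1=[CH:9][C@@:8]1([F:4])[F:6]`

As drawn, from left to right, either reaction is an addition of a singlet carbene to an alkyne (a cyclopropene forms).

In the 2-methoxyphenyl member and the 3-chlorophenyl member alike, the carbene is difluorocarbene, a single carbon, C8, that carries the two fluorines F4 and F6 and has no other substituent. The partner in each is a terminal alkyne: C9 bears the hydrogen, and C5 is joined to a quaternary carbon that carries two methyl groups and a benzene ring. Two bonds form in each reaction, C8-C9 and C8-C5, and as drawn no bond breaks. C9-C5, drawn triple in the alkyne, is drawn double in the product.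

The one group that is changed lies on the benzene ring. In the 2-methoxyphenyl member a methoxy group stands on the ring carbon adjacent to the ring carbon that bears the quaternary carbon. In the 3-chlorophenyl member that position holds a hydrogen, and a chlorine atom stands on the next ring carbon along, meta to the quaternary carbon. In neither member does the changed group sit on an atom that gains a bond, or on an atom next to one: the quaternary carbon, next to C5, separates the ring from the alkyne carbons.

Each product is a cyclopropene, with a three-membered carbon ring. In it, C8 carries F4 and F6, C9 keeps its hydrogen, and C5 keeps the quaternary carbon with its methyl groups and its substituted benzene ring.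

The kind of energy and the medium stay the same throughout: electronic energy, in the gas phase; either member's barrier starts from the separated molecules; two barriers that lie 1.0 kcal/mol or less apart count as too close to call; each structure is the one optimised at B3LYP-D3(BJ)/def2-SVP, whatever the level of its energy.

The barriers at B3LYP/def2-SVP are 9.6 kcal/mol for the 2-methoxyphenyl member and 10.1 kcal/mol for the 3-chlorophenyl member, a gap of 0.5 kcal/mol: too close to call.

For the 2-methoxyphenyl member the barrier at B3LYP-D3(BJ)/def2-SVP is 4.0 kcal/mol, for the 3-chlorophenyl member it is 5.7 kcal/mol: the 2-methoxyphenyl member has the lower one, by 1.7 kcal/mol.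

Going from B3LYP/def2-SVP to B3LYP-D3(BJ)/def2-SVP, the barrier of the 2-methoxyphenyl member moves by -5.6 kcal/mol, that of the 3-chlorophenyl member by -4.4 kcal/mol; the gap, the 3-chlorophenyl member's barrier less the 2-methoxyphenyl member's, goes from +0.5 kcal/mol to +1.7 kcal/mol: a move of 1.2 kcal/mol.

Among 44 counted pairs that 32 reactions of the class form, a gap moves by 0.5 kcal/mol in the median where a barrier moves by 4.4 kcal/mol (sizes alone), and by 0.8 kcal/mol or less in eight pairs of ten; where the gap is called at B3LYP/def2-SVP, in 12 pairs, the order holds at B3LYP-D3(BJ)/def2-SVP in 10, turns in none and is too close to call in 2; this pair is among those counted.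

Should a further pair of this class come up, carry the gap over from B3LYP/def2-SVP to B3LYP-D3(BJ)/def2-SVP unchanged and allow 0.8 kcal/mol, which covers eight cases of ten; a single barrier is another matter: its median move, 4.4 kcal/mol, is at least twice the gap's, 0.5 kcal/mol; these numbers are on the change of level alone, not on how true either level is.

This pair's gap moves by 1.2 kcal/mol, beyond the 0.8 kcal/mol that eight of ten keep; at B3LYP/def2-SVP the two are too close to call; at B3LYP-D3(BJ)/def2-SVP the 2-methoxyphenyl member has the lower barrier.

How often such an estimate holds was counted on some computed cases of the class; for further cases it may hold less often.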